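In both dipoles, `C/[N:3]=[N+:2](\C)[N-:9]C(C)=O` and `C/[N:3]=[N+:2](\C)[N-:9]C(=O)C(F)(F)F`, three nitrogens form a chain that runs N9, N2, N3. N9 carries the formal negative charge and the acyl group, N2 carries the formal positive charge and a methyl group, and N3 carries a methyl group. The alkyne `C[C:6]#[C:5]C(F)(F)F` has a trifluoromethyl group on C5 and a methyl group on C6. Two bonds form, N3-C5 and N9-C6. The group that varies is the one on N9, acetyl in one member and trifluoroacetyl in the other, and N9 is an atom that gains a bond.

The forecaster reasoned that the trifluoromethyl group would make the alkyne electron-poor. It reasoned that the main interaction should be donation from an occupied dipole orbital centred on N9 into the empty orbital of the alkyne. A trifluoroacetyl carbonyl should draw the lone pair of N9 more strongly into itself, and that should leave the dipole less nucleophilic at N9. The forecaster argued that this extra delocalization would also stabilize the separated dipole, and that more of it would have to be given up on the way to the transition state. The forecaster expected the acetyl member to have the lower barrier, with a clear but moderate gap between the two.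

What follows is electronic energy at ωB97M-V/def2-TZVP on geometries from B3LYP-D3(BJ)/def2-SVP in the gas phase wherever nothing else is named, with each barrier counted from the separated molecules. The blind forecast that the acetyl member would have the lower barrier holds: the barrier in electronic energy above the separated molecules at ωB97M-V/def2-TZVP//B3LYP-D3(BJ)/def2-SVP in the gas phase for the acetyl member, 7.0 kcal/mol, is lower than that for the trifluoroacetyl member, 9.0 kcal/mol. As for the size of the gap, the blind forecast of 2.5 kcal/mol for the gap by which the acetyl member would lie below the other, both barriers taken in electronic energy above the separated molecules at ωB97M-V/def2-TZVP//B3LYP-D3(BJ)/def2-SVP in the gas phase, came out 0.5 kcal/mol too large, which counts as a hit. With the change on N9 in place, the barrier in electronic energy above the separated molecules at ωB97M-V/def2-TZVP//B3LYP-D3(BJ)/def2-SVP in the gas phase of the acetyl member lies 2.0 kcal/mol below that of the trifluoroacetyl member.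

Each transition state has its reacting atoms in a ring of five atoms. The bond orders are of Wiberg's kind, in the IAO basis and the charges are IAO charges, at B3LYP-D3(BJ)/def2-SVP. The acyl group stands on N9. The bond to ask about next is N9-C6, and with it N3-C5. N3-C5 and N9-C6 are about equally far along at the transition state of the acetyl member, and at the transition state of the trifluoroacetyl member, N3-C5 and N9-C6 are about equally far along. In the calculation, the transition state is early in both members. Across the reacting atoms, the two members are about the same in the share of its change in bond order that N3-C5 has made, the share of its change in bond order that N9-C6 has made, the charge on N9, the charge on C5 and the charge on C6, all at the transition state. The nitrogen at the other end of the chain comes next. At N3, the charge on N3 at the transition state of the trifluoroacetyl member, -0.17 e, is more positive than that at the transition state of the acetyl member, -0.20 e.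

The step ends in the ring of `CC(=O)N1C(C)=C(C(F)(F)F)N(C)N1C` for the acetyl member and of `CC1=C(C(F)(F)F)N(C)N(C)N1C(=O)C(F)(F)F` for the trifluoroacetyl member. For these end points, the reaction energy in electronic energy between the separate, relaxed molecules of the two sides at ωB97M-V/def2-TZVP//B3LYP-D3(BJ)/def2-SVP in the gas phase for the acetyl member, -67.6 kcal/mol, is lower than that for the trifluoroacetyl member, -58.4 kcal/mol. For the energies from the geometry optimisations themselves, the barrier in electronic energy above the separated molecules at B3LYP-D3(BJ)/def2-SVP in the gas phase for the acetyl member, 0.6 kcal/mol, is lower than that for the trifluoroacetyl member, 2.1 kcal/mol.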